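Exam question: for the step `CC(=O)N(C)[C:6](/[CH:7]=[N:4]/C)=[N+:9]=[N-:1]>>CC(=O)N(C)[c:6]1[cH:7][n:4](C)[n:1][n:9]1`, where along its path does the saddle point lie, and how does that position stand among steps of the same class?

C6 bears the diazo group, in which N9 is bonded to C6 and N1 is the terminal nitrogen; N9 has a formal positive charge and N1 a formal negative charge. C6 also bears an amide nitrogen, which in turn carries a methyl group and an acetyl group, so the acetyl carbon stands two bonds from C6. C7, next to C6, bears one hydrogen and is doubly bonded to N4. N4 bears a methyl group. The reactant `C/[N:4]=[CH:7]/[C:6](=[N+:9]=[N-:1])N(C)C(C)=O` is thus one open-chain molecule in which the imine unit and the diazo unit are joined through C7-C6, and it holds no ring. The product `CC(=O)N(C)c1cn(C)nn1` holds one five-membered ring.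

The step drawn here, read from left to right, is a ring closure of an alpha-diazoimine to a 1,2,3-triazole.

Between these two structures N4 and N1 become bonded: N4-N1 forms, and it is the one new bond of the step. It joins the far end of the imine unit to the far end of the diazo unit, so the chain of C6, C7, N4, N1 and N9 closes on itself, with N9 still bonded to C6. No link between atoms is lost. N4-C7 and C6-N9 each drop to a single bond in the Kekulé drawing of the triazole, and C7-C6 rises to a double bond in that same drawing. The substituents stay where they were: the amide nitrogen with its methyl and acetyl groups on C6, the hydrogen on C7, the methyl group on N4. N4 goes from a two-connected imine nitrogen to a three-connected ring nitrogen, and N1 goes from a one-connected terminal nitrogen to a two-connected ring nitrogen. The formal charges on N9 and N1 are gone in the product, which is drawn neutral.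

How far a bond has come means the share that it has made of its change in Wiberg bond order between the path's two ends; energies are electronic, at B3LYP-D3(BJ)/def2-SVP, in the gas phase, counted from the minimum at the reactant end of the path. The step has a barrier of 6.0 kcal/mol and a reaction energy of -26.1 kcal/mol. The saddle point has N4-N1 at 2.36 Å (bond order 0.27). The forming bond has come 16% of its way at the saddle point; the 54 steps of its class computed alike show a median of 20%, eight of ten between 16% and 23%: this step lies at the lower edge of that span. Halved at the median of their reaction energies, -22.4 kcal/mol, these steps show a median of 19% at the saddle points of the more downhill half and of 21% in the other half: in this class the bonds have come less far at the saddle points of the more downhill steps; this step is of the more downhill half. Three classes, computed alike and ordered by their median reaction energies, each with that median and, behind it, the median of how far the bonds have come at its saddle points: a 1,3-dipolar cycloaddition of an azomethine ylide to an alkene, 258 steps: -43.0 kcal/mol, 27%; this step's class, 54 steps: -22.4 kcal/mol, 20%; a loss of dihydrogen from a five-membered ring (a 1,4-elimination across the ring), 128 steps: +10.1 kcal/mol, 47%.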